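Before anything else, I look at what hangs on the reacting atoms in `c1ccc([C:3]#[N+:7][CH2-:2])cc1.FC(F)(F)OC[C:4]#[CH:8]>>FC(F)(F)OC[C:4]1=[CH:8][C:3](c2ccccc2)=[N:7][CH2:2]1`. The step drawn here, read from left to right, is a 1,3-dipolar cycloaddition of a nitrile ylide to an alkyne. The ylide `[CH2-:2][N+:7]#[C:3]c1ccccc1` is a chain of three atoms. At one end sits C3, which carries a phenyl group and is joined to N7 by a carbon-nitrogen triple bond. N7 stands in the middle and bears the formal plus charge. At the other end sits C2, a methylene carbon with two hydrogens and the formal minus charge, bonded to N7 alone. The alkyne `[CH:8]#[C:4]COC(F)(F)F` is a small ether with a terminal triple bond. C8 is the end carbon of that triple bond and carries one hydrogen. C4, the inner alkyne carbon, carries a methylene group, and that methylene is bonded to an oxygen that leads on to a trifluoromethyl group. Neither alkyne carbon bears a heteroatom directly: the oxygen stands two bonds away from C4. Two bonds form, and each joins an end of the ylide to an alkyne carbon. C3-C8 forms between the phenyl-bearing carbon and the hydrogen-bearing alkyne carbon. C2-C4 forms between the methylene carbon of the ylide and the alkyne carbon with the side chain. What is new in the product `FC(F)(F)OC[C:4]1=[CH:8][C:3](c2ccccc2)=[N:7][CH2:2]1` is a five-membered ring of four carbons and one nitrogen. In that ring C8-C4 is a double bond, the carbon-nitrogen link at C3 is a double bond as well, and N7 and C2 carry no formal charge. Both barriers count from the separated molecules, at B3LYP-D3(BJ)/def2-SVP, with geometries and harmonic frequencies of that level, as ideal gases at 298.15 K and 1 atm each; in this class two molecules meet at the saddle point. To the electronic barrier are added the changes in zero-point energy and thermal enthalpy and the entropy term, which is minus the temperature times the change in entropy. This step's barrier is 2.2 kcal/mol in electronic energy and 14.3 kcal/mol in free energy: a correction of +12.1 kcal/mol. +11.6 kcal/mol is the entropy term by itself: where two molecules moved and turned freely, one unit does so at the saddle point, and the rest has become vibration. Over 167 counted steps of the class: a median correction of +12.6 kcal/mol, +11.6 kcal/mol to +13.7 kcal/mol for four in five; this step's correction lies inside that range. With 12.6 kcal/mol added, the electronic barrier met the barrier in free energy within 1.1 kcal/mol in at least four of five counted steps; the same serves for a further step of the class. The rule's answer for this step is 14.8 kcal/mol, the calculated barrier 14.3 kcal/mol; they part by 0.5 kcal/mol: inside the margin.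

How often such an estimate holds was counted on some computed cases of the class; for further cases it may hold less often.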